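The forecaster could see the two drawn molecules, the list of bonds that change, and the method to be used. It could see no energy, no distance and no geometry from the calculation. The reaction as drawn is `C#[C:4][CH2:5][OH:1].C=[C:3]=[O:6]>>[O:1]=[CH2:5].C#[C:4][C:3](=C)[OH:6]`, and partner A is `C#[C:4][CH2:5][OH:1]`, which bears O1, C4, C5 and H1, and partner B is `C=[C:3]=[O:6]`, which bears C3 and O6.

The drawing alone tells what has to happen. C4-C3 forms and H1-O6 forms. C5-C4 breaks and O1-H1 breaks. C5-O1 rises to a double bond, which gives `[CH2:5]=[O:1]`, and C3-O6 drops to a single bond, which gives `C#[C:4][C:3](=C)[OH:6]`. The reacting atoms O1, H1, O6, C3, C4 and C5 close a ring of six atoms at the transition state.

From these structures the forecaster reasoned toward a barrier. It reasoned that the central carbon of the cumulene should pull in electrons and that its oxygen should accept the hydrogen readily. The forecaster thought that this push and pull would allow the two new bonds to be built in a single pass. Against that, the forecaster argued that a carbon-carbon single bond would have to be broken in a neutral molecule with no medium to help. It also reasoned that the attacking atom would be an alkyne carbon and not a heteroatom, so the climb was expected to be costly.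

On geometry, the forecaster held that a hydrogen passing between two oxygens in a ring of this kind should sit near the midpoint of its journey. The forecaster pictured the new carbon-carbon contact as still long, since it thought the old carbon-carbon bond would be partly intact at that point. The forecaster judged that the saddle point should lie about midway between the two sides.

Now to the result. At the saddle point the calculation gives lengths of 1.56 Å for C4-C3 and 1.29 Å for H1-O6 and 1.75 Å for C5-C4 and 1.12 Å for O1-H1 at the transition state. For what follows, bond orders are Wiberg bond orders in the IAO basis and charges are IAO charges, at B3LYP-D3(BJ)/def2-SVP. By that count, C4-C3 stands at 78% of its change in bond order at the transition state, and H1-O6 stands at 43% of its change in bond order. On the other three bonds, at the transition state, H1-O6, C5-C4 and O1-H1 are about equally far along. Averaged over the ring, the four forming and breaking bonds have made 51% of their change in bond order on average at the transition state. The motion across the top is found with a single imaginary frequency of 884i cm-1, and of the stretching of the four forming and breaking bonds in the imaginary mode, H1-O6 makes up 56%.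

For the energies, energies are given in electronic energy at ωB97M-V/def2-TZVP//B3LYP-D3(BJ)/def2-SVP in the gas phase, unless something else is named, and a barrier is counted from the separated molecules. The calculation gives a 43.2 kcal/mol barrier in electronic energy above the separated molecules at ωB97M-V/def2-TZVP//B3LYP-D3(BJ)/def2-SVP in the gas phase.

The verdicts come item by item. On the height of the climb, the blind forecast of 42.0 kcal/mol for the barrier in electronic energy above the separated molecules at ωB97M-V/def2-TZVP//B3LYP-D3(BJ)/def2-SVP in the gas phase came out 1.2 kcal/mol too low, which counts as a hit. On the carbon-carbon contact, the blind forecast of 2.15 Å for C4-C3 at the transition state came out 0.59 Å too long. On the hydrogen, the forecast of 1.30 Å for H1-O6 came out 0.01 Å too long, which counts as a hit. On the place of the saddle point along the way, the blind forecast that the transition state would be central holds: the saddle point is central.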